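`[H]/[N:8]=[CH:2]/[CH:1]=[C:4](/C)O.O[CH3:3]`

Six atoms, C4, C1, C2, N8, H3 and C3, make up the ring in which the bonds change at the saddle point of the reaction `[H]/[N:8]=[CH:2]/[CH:1]=[C:4](/C)O.O[CH3:3]>>C[C:4](O)(/[CH:1]=[CH:2]\[NH2:8])[CH2:3]O`. This step is classed by the bonds that change in it: a carbon-carbon bond forms, a hydrogen-nitrogen bond forms, a carbon-hydrogen bond breaks, a carbon-carbon single bond becomes a double bond, a carbon-carbon double bond becomes a single bond and a carbon-nitrogen double bond becomes a single bond; the other members are steps that start from two molecules, taken from a public data set and computed anew, that share this pattern. The class takes in which changing bonds share an atom and leaves out all else in a structure; in size the members go up to 9 non-hydrogen atoms.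

One partner, `[H]/[N:8]=[CH:2]/[CH:1]=[C:4](/C)O`, is a chain running from the imine nitrogen N8 through C2 and C1 to C4. N8 carries one hydrogen and stands in a double bond to C2, and C2 and C1 carry one hydrogen each. C4 stands in a double bond to C1 and bears a methyl group and a hydroxyl group, which makes this end of the chain an enol. The other partner, `O[CH3:3]`, is methanol: C3 bears the hydroxyl group and three hydrogens, one of them H3. Between the two molecules, C4-C3 forms, and the carbon of methanol becomes attached to the enol carbon. C3-H3 breaks and N8-H3 forms, a transfer of hydrogen from carbon to nitrogen. Along the chain, N8-C2 drops to a single bond, C1-C2 rises to a double bond and C4-C1 drops to a single bond. In the product, `C[C:4](O)(/[CH:1]=[CH:2]\[NH2:8])[CH2:3]O`, C4 bears four non-hydrogen substituents: its methyl group, its hydroxyl group, C1 and C3. C3 is now a methylene carbon bearing the hydroxyl group, and N8 is an amino nitrogen with two hydrogens, the former H3 among them.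

Measured from the separated molecules, the two barriers share one level, B3LYP-D3(BJ)/def2-SVP, which also gave geometries and harmonic frequencies; each gas counts as ideal, 1 atm, 298.15 K; in this class two molecules meet at the saddle point. To the electronic barrier are added the changes in zero-point energy and thermal enthalpy and the entropy term, which is minus the temperature times the change in entropy. This step has an electronic barrier of 52.5 kcal/mol; in free energy it stands at 63.5 kcal/mol: a correction of +11.0 kcal/mol. By itself the entropy term is +12.5 kcal/mol: two molecules that moved freely are one unit at the saddle point, and that motion is now vibration. In the 48 steps counted for this class the median correction is +10.1 kcal/mol, four in five from +8.0 kcal/mol to +11.2 kcal/mol; this step's correction lies inside that range. On a further step of the class add 10.1 kcal/mol to the electronic barrier and keep a margin of 2.1 kcal/mol: that held in at least four of five counted steps. 52.5 kcal/mol plus 10.1 kcal/mol makes 62.6 kcal/mol; computed: 63.5 kcal/mol; the gap, 0.9 kcal/mol, lies inside the margin. For steps of this kind the more reliable ωB97M-V/def2-TZVP puts the electronic barrier about 7 kcal/mol higher than B3LYP-D3(BJ)/def2-SVP does, which would make it about 60 kcal/mol for this step.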